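`O=[C:6]=[CH:3]Cl.FC(F)(F)c1cccc([CH:4]=[O:5])c1>>O=[C:6]1[C@H:3](Cl)[C@@H:4](c2cccc(C(F)(F)F)c2)[O:5]1`

`O=[C:6]=[CH:3]Cl.C1CC([CH:4]=[O:5])C1>>O=[C:6]1[C@H:3](Cl)[C@@H:4](C2CCC2)[O:5]1`

Read from left to right, both reactions drawn here are of one class: each is a [2+2] cycloaddition of a ketene with a carbonyl compound to a beta-lactone.

One group on C4 is all that separates the two reactions: the 3-(trifluoromethyl)phenyl member carries a 3-(trifluoromethyl)phenyl ring there, and the cyclobutyl member carries a cyclobutyl ring. Both reactions use chloroketene, `O=[C:6]=[CH:3]Cl`. Its central carbon C6 is doubly bonded to an unlabelled oxygen and to C3, and C3 bears one chlorine and one hydrogen. The other molecule is an aldehyde, with C4 as the formyl carbon and O5 as its oxygen: `O=Cc1cccc(C(F)(F)F)c1` in the 3-(trifluoromethyl)phenyl member and `O=CC1CCC1` in the cyclobutyl member.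

In both reactions, two bonds form: C3-C4 and C6-O5. C3-C6 drops to a single bond, and C4-O5 drops to a single bond. The varied group stands directly on C4, an atom of the new C3-C4 bond, and is attached to it through one ring carbon. In the 3-(trifluoromethyl)phenyl member, the trifluoromethyl group sits meta to that attachment on the benzene ring. The products are `O=[C:6]1[O:5][C@H:4](c2cccc(C(F)(F)F)c2)[C@H:3]1Cl` and `O=[C:6]1[O:5][C@H:4](C2CCC2)[C@H:3]1Cl`, and each contains a four-membered ring of three carbons and one oxygen. That ring runs from O5 through C6 and C3 to C4 and back to O5. C6 keeps the unlabelled oxygen as its carbonyl oxygen, C3 keeps the chlorine and a hydrogen, and C4 holds the varied group and a hydrogen.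

For either member a barrier is the height above the separated molecules; the geometries come from B3LYP-D3(BJ)/def2-SVP for both kinds of energy, the harmonic frequencies from the same level; the barriers are given at B3LYP-D3(BJ)/def2-SVP, in the gas phase, all of them; at 1.0 kcal/mol or less a gap counts as too close to call; 298.15 K and 1 atm, ideal gas, are the conditions of the free energies; two freely moving molecules have become one body at the saddle point, which trades translation and rotation for vibration, and the free energy counts this trade where the electronic energy does not. The 3-(trifluoromethyl)phenyl member comes to a barrier of 9.8 kcal/mol in electronic energy, the cyclobutyl member to one of 10.9 kcal/mol; between the two lies a gap of 1.1 kcal/mol, the 3-(trifluoromethyl)phenyl member being the lower. In free energy the calculation gives 22.5 kcal/mol for the 3-(trifluoromethyl)phenyl member and 24.8 kcal/mol for the cyclobutyl member: the 3-(trifluoromethyl)phenyl member has the lower barrier, by 2.3 kcal/mol. With the change of the kind of energy the 3-(trifluoromethyl)phenyl member's barrier moves by +12.7 kcal/mol and the cyclobutyl member's by +13.9 kcal/mol; the gap between the two, counted as the cyclobutyl member's barrier less the 3-(trifluoromethyl)phenyl member's, changes from +1.1 kcal/mol to +2.3 kcal/mol, by 1.2 kcal/mol. For the 461 pairs counted in this class, which 357 reactions make up, the same change of the kind of energy moves a barrier by 14.1 kcal/mol in the median and a pair's gap by 0.3 kcal/mol, sizes without sign; eight of ten gaps move by 0.8 kcal/mol or less; where the gap is called in electronic energy, in 338 pairs, the order holds in free energy in 325, turns in none and is too close to call in 13; this pair is among those counted. When a further pair of the class is taken up, what the gap is in electronic energy serves as the estimate in free energy, and eight of ten stay within 0.8 kcal/mol of that; against a gap's 0.3 kcal/mol, a barrier's own median move is 14.1 kcal/mol: twice as much or more; these numbers leave aside how near the harmonic treatment comes to the truth. The gap of this pair moves by 1.2 kcal/mol, which lies beyond the 0.8 kcal/mol that covers eight cases of ten; the order of the two holds, with the 3-(trifluoromethyl)phenyl member the lower in electronic energy as in free energy.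

How often such an estimate holds was counted on some computed cases of the class; for further cases it may hold less often.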